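In `[CH2:1]=[S+:7][O-:2].C/[CH:6]=[CH:9]\C=O>>C[C@H:6]1[O:2][S:7][CH2:1][C@H:9]1C=O`, read from left to right, C1 is a methylene end double-bonded to S7, and S7 also carries O2, with a formal positive charge on S7 and a formal negative charge on O2. In the other molecule, C6 and C9 are joined by a double bond; C6 bears a methyl group and C9 bears a formyl group. As drawn, from left to right, this step is a 1,3-dipolar cycloaddition of a sulfine (a thiocarbonyl oxide) to an alkene. C1-C9 and O2-C6 are the two new bonds, C1-S7 drops to a single bond, and C9-C6 drops to a single bond. The product is a five-membered ring of C6, O2, S7, C1 and C9, with the methyl group on C6 and the formyl group on C9, and it carries no formal charges.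

The saddle point and the minima on both sides were optimised at B3LYP-D3(BJ)/def2-SVP; every other level here is a single point on those geometries. At the saddle point the reacting atoms form a ring of five atoms, and the transition state is exo, with the formyl carbonyl group s-cis to the reacting C9-C6 double bond. How high is the barrier at the level of the geometry? What do the other levels give for this saddle point, and how far does each stand from that first value? What follows is electronic energy at B3LYP-D3(BJ)/def2-SVP in the gas phase wherever nothing else is named, with each barrier counted from the separated molecules. For the closure of C1-C9 and O2-C6, the calculation comes to a barrier of 6.2 kcal/mol in electronic energy above the separated molecules at B3LYP-D3(BJ)/def2-SVP in the gas phase. The first single point gives a barrier of 8.3 kcal/mol in electronic energy above the separated molecules at M06-2X/6-31G(d)//B3LYP-D3(BJ)/def2-SVP in the gas phase. The second gives a barrier of 5.8 kcal/mol in electronic energy above the separated molecules at PBE0-D3(BJ)/def2-SVP//B3LYP-D3(BJ)/def2-SVP in the gas phase. The third gives a barrier of 11.4 kcal/mol in electronic energy above the separated molecules at ωB97X-D/def2-SVP//B3LYP-D3(BJ)/def2-SVP in the gas phase.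

Now the two ends of the path. For the ring `C[C@H]1OSC[C@H]1C=O`, the calculation arrives at a -42.5 kcal/mol reaction energy in electronic energy between the separate, relaxed molecules of the two sides at B3LYP-D3(BJ)/def2-SVP in the gas phase. The first single point returns a -52.0 kcal/mol reaction energy in electronic energy between the separate, relaxed molecules of the two sides at M06-2X/6-31G(d)//B3LYP-D3(BJ)/def2-SVP in the gas phase. The second returns a -50.0 kcal/mol reaction energy in electronic energy between the separate, relaxed molecules of the two sides at PBE0-D3(BJ)/def2-SVP//B3LYP-D3(BJ)/def2-SVP in the gas phase. The third returns a -48.3 kcal/mol reaction energy in electronic energy between the separate, relaxed molecules of the two sides at ωB97X-D/def2-SVP//B3LYP-D3(BJ)/def2-SVP in the gas phase.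

How far does each single point stand from the barrier at the level of the geometry? For the first, in electronic energy in the gas phase, the change from B3LYP-D3(BJ)/def2-SVP to M06-2X/6-31G(d)//B3LYP-D3(BJ)/def2-SVP raises the barrier, counted from the separated molecules, by 2.1 kcal/mol. As for the second, in electronic energy in the gas phase, the change from B3LYP-D3(BJ)/def2-SVP to PBE0-D3(BJ)/def2-SVP//B3LYP-D3(BJ)/def2-SVP moves the barrier, counted from the separated molecules, by 0.4 kcal/mol, which counts as about the same. And for the third, in electronic energy in the gas phase, the change from B3LYP-D3(BJ)/def2-SVP to ωB97X-D/def2-SVP//B3LYP-D3(BJ)/def2-SVP raises the barrier, counted from the separated molecules, by 5.2 kcal/mol. Outside that comparison, ωB97M-V/def2-TZVP, which benchmarks usually find more accurate, gives this step a barrier of 16.3 kcal/mol and a reaction energy of -35.2 kcal/mol on the same geometries.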